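On the board we have `F[C:8]([CH:9]=[CH2:6])=[CH2:1].CN(C)C(=O)C[CH:3]=[O:4]>>CN(C)C(=O)C[C@@H:3]1[CH2:1][C:8](F)=[CH:9][CH2:6][O:4]1`. Fluorine sits on C8, an inner carbon of the chain C1, C8, C9, C6, while C1 and C6 at its ends carry only hydrogens. The aldehyde carbon C3 bears one hydrogen and a methylene, and that methylene leads on to the dimethylamide group.

As drawn, from left to right, this step is a hetero-Diels-Alder reaction of a diene with a heterodienophile.

Two bonds form, C1-C3 and C6-O4. C1-C8 and C9-C6 drop to single bonds, C3-O4 drops to a single bond, and C8-C9 rises to a double bond. The product is a ring of six atoms, five carbons and O4, with fluorine still on C8.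

What should this cost us? The forecaster reasoned that the aldehyde would be only a modest partner. It thought the carbonyl carbon lacked a strong activating group. It expected the amide, one methylene away, to act only as a weak inductive withdrawer. It thought the fluorine would neither boost nor kill the reactivity of the diene much. The forecaster judged that an unactivated carbonyl and no catalyst should mean a barrier like those of simple dienes with aliphatic aldehydes. The forecaster also reasoned that trading a carbonyl pi bond would reward less than trading an alkene pi bond. It concluded that the step should be clearly downhill but less so than with an all-carbon pair. It expected the fluorine on the new ring double bond to trim the gain slightly.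

Before we write anything down, energies are given in electronic energy at ωB97M-V/def2-TZVP//B3LYP-D3(BJ)/def2-SVP in the gas phase and a barrier is counted from the separated molecules, unless something else is named. The transition state is endo, and its reacting atoms form a ring of six. The calculation places it at a 23.3 kcal/mol barrier above the separated molecules, in electronic energy at ωB97M-V/def2-TZVP//B3LYP-D3(BJ)/def2-SVP in the gas phase. The blind forecast of 28.0 kcal/mol for the barrier in electronic energy above the separated molecules at ωB97M-V/def2-TZVP//B3LYP-D3(BJ)/def2-SVP in the gas phase was 4.7 kcal/mol too high.

Now we keep this saddle point and change the kind of energy. Zero-point energy is the vibrational energy that every molecule retains even in its lowest vibrational state. With that term we write a 25.2 kcal/mol barrier above the separated molecules, in electronic energy with zero-point energy at ωB97M-V/def2-TZVP//B3LYP-D3(BJ)/def2-SVP in the gas phase. Next on the board comes a 24.4 kcal/mol barrier above the separated molecules, in enthalpy at ωB97M-V/def2-TZVP//B3LYP-D3(BJ)/def2-SVP in the gas phase. Then we have a 38.4 kcal/mol barrier above the separated molecules, in free energy (harmonic, 1 atm) at ωB97M-V/def2-TZVP//B3LYP-D3(BJ)/def2-SVP in the gas phase. Treating the low modes differently brings us to a 39.2 kcal/mol barrier above the separated molecules, in free energy (low modes after Grimme, 1 atm) at ωB97M-V/def2-TZVP//B3LYP-D3(BJ)/def2-SVP in the gas phase. Changing the standard state gives a 36.5 kcal/mol barrier above the separated molecules, in free energy (harmonic, 1 M) at ωB97M-V/def2-TZVP//B3LYP-D3(BJ)/def2-SVP in the gas phase. With both changes we reach a 37.3 kcal/mol barrier above the separated molecules, in free energy (low modes after Grimme, 1 M) at ωB97M-V/def2-TZVP//B3LYP-D3(BJ)/def2-SVP in the gas phase.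

So far our zero has been the separated molecules. The two partners also form a complex at the reactant end of the path, and from that minimum we count a 25.3 kcal/mol barrier above the complex of the two partners, in electronic energy at ωB97M-V/def2-TZVP//B3LYP-D3(BJ)/def2-SVP in the gas phase. The same zero gives a 28.8 kcal/mol barrier above the complex of the two partners, in free energy (low modes after Grimme, 1 atm) at ωB97M-V/def2-TZVP//B3LYP-D3(BJ)/def2-SVP in the gas phase. Both zeros belong to one saddle point. Counted from the complex of the two partners the barrier in electronic energy at B3LYP-D3(BJ)/def2-SVP in the gas phase is 3.3 kcal/mol higher than counted from the separated molecules. The depth of the complex is no sharp number here: in a double-zeta basis close partners borrow each other's basis functions, and that lowers both the complex and the transition state by a few kcal/mol against the separated molecules.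

Now the far end of the path. The step has a reaction energy that comes to -23.5 kcal/mol between the minima at the two ends of the path, in electronic energy at ωB97M-V/def2-TZVP//B3LYP-D3(BJ)/def2-SVP in the gas phase. It also has a reaction energy that comes to -21.7 kcal/mol between the minima at the two ends of the path, in electronic energy at B3LYP-D3(BJ)/def2-SVP in the gas phase. The step shows a reaction energy that comes to -28.9 kcal/mol between the separate, relaxed molecules of the two sides, in electronic energy at ωB97M-V/def2-TZVP//B3LYP-D3(BJ)/def2-SVP in the gas phase. The blind forecast of -21.0 kcal/mol for the reaction energy in electronic energy between the separate, relaxed molecules of the two sides at ωB97M-V/def2-TZVP//B3LYP-D3(BJ)/def2-SVP in the gas phase was 7.9 kcal/mol too high.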